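On both sides of the step stand the same pyrazole ring, the same methyl group on it, the same phenyl-bearing imidazole ring on one flank and the same para-chlorophenyl ring on the other. Drawn in full, the molecule is `c1(cn(cn1)-c1ccccc1)-c1c([c:3]([n:4](-[c:6]2[cH:2]ccc[c:7]2[Cl:9])[n:5]1)-[c:1]1ccc(cc1)Cl)C`. The pyrazole ring carries its groups in an unbroken row: N4 holds an ortho-chlorophenyl ring through C6, its neighbour C3 holds the para-chlorophenyl ring through C1, the next ring carbon holds the methyl group, and the last ring carbon, bonded to N5, holds the imidazole ring. The moving part is the bond N4-C6, which joins the pyrazole ring to the ortho-chlorophenyl ring, and the motion is the swing of that ring about this bond. No bond forms or breaks: this is a biaryl-type turn through the plane. Of the four atoms beside the axis, C7 bears a chlorine, C2 bears a hydrogen, C3 bears an aryl ring and N5 is bare. Behind the energies and geometries stands a neural network potential named OrbMol v2. The drawing leaves several matters open. As the ring on C6 swings through the plane of the pyrazole ring, which atoms pair off across the axis? How near do those pairs come at the top of the barrier? Does the axis itself stretch, and does the angle at N4 open? Does the para-chlorophenyl ring stay still during the passage? How tall is the barrier, and do the two ends lie level? In the flat form C3 lines up with C2, and N5 with C7. The twist about N4-C6 goes from about 70° in the starting form to 0° at the top of the barrier and to about 70° in the final form. The potential aims to copy ωB97M-V with def2-TZVPD. At the top of the barrier, where C3 meets C2, C1···H2 is down to 2.20 Å. Where N5 passes C7, N5···Cl9 closes to 2.83 Å at the top of the barrier. N4-C6 is 1.42 Å at all three points. In the starting form the angle C3-N4-C6 is 127°, at the top of the barrier 131°, in the final form 127°. The group joined through C3-C1 turns as well. Barriers count from the starting form, in gas-phase electronic energy, where nothing else is named. The step crosses a saddle point 11.1 kcal/mol above the start in electronic energy, and the same passage carries a free energy barrier of 11.7 kcal/mol at 298 K (low modes after Grimme). One initial conformer stands behind the barrier. The end lies at 0.1 kcal/mol in electronic energy against the start, which counts as level. In free energy at 298 K the end lies at 0.1 kcal/mol against the start. Only this passage was computed, not the one that brings C3 past C7.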